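`COC/[N:9]=[C:1](\C)[O:4][C:7](C)=O`

Bonds to settle: N9-C7 and O4-C7, one to be made and one to be broken, and the drawing tells which is which: `COC/[N:9]=[C:1](\C)[O:4][C:7](C)=O>>COC[N:9]([C:1](C)=[O:4])[C:7](C)=O`. The step drawn here, read from left to right, is a Mumm rearrangement.

The reactant `COC/[N:9]=[C:1](\C)[O:4][C:7](C)=O` is an open chain with no ring anywhere, and it carries no formal charge on any atom. Its centre is C1, which bears a methyl group, a double bond to N9 and a single bond to O4. N9 bears the methoxymethyl group through that group's methylene carbon, and it has no bond to hydrogen. As drawn, the methoxymethyl group and the methyl group on C1 stand on the same side of the C1-N9 double bond, with O4 on the opposite side. O4 is the bridge between C1 and C7. C7 is an acetyl carbon: it bears a methyl group and a double bond to its own oxygen, an atom with no label and no bond changing on it.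

N9-C7 forms and O4-C7 breaks, so the acetyl group at C7 passes from O4 to N9 with its own bonds intact. C1-O4 rises to a double bond and C1-N9 drops to a single bond. What is new in the product `COC[N:9]([C:1](C)=[O:4])[C:7](C)=O`: N9 now bears three single bonds, to C1, to C7 and to the methoxymethyl group, and C1 is now a carbonyl carbon like C7, each with its methyl group. The methoxymethyl group has the same bonds on both sides.

Geometries from B3LYP-D3(BJ)/def2-SVP; on them electronic energies in the gas phase, barriers from the reactant at its lowest located minimum. At B3LYP-D3(BJ)/def2-SVP this step's barrier is 16.4 kcal/mol, at ωB97M-V/def2-TZVP 18.2 kcal/mol: a move by +1.8 kcal/mol. The class's own record, 52 steps computed alike: a median move of +1.9 kcal/mol, eight of ten from +0.8 kcal/mol to +2.8 kcal/mol: this step lies inside that span. The barrier at B3LYP-D3(BJ)/def2-SVP with the class's median added came within 1.1 kcal/mol of the barrier at ωB97M-V/def2-TZVP in eight of ten or more of these steps: allow for as much on a next step of the class. On this step itself 16.4 kcal/mol with the median added gives 18.3 kcal/mol, 0.1 kcal/mol from the 18.2 kcal/mol at ωB97M-V/def2-TZVP: within that allowance; taken as it is, the barrier at B3LYP-D3(BJ)/def2-SVP misses that at ωB97M-V/def2-TZVP by 1.8 kcal/mol; this step is itself among the 52 steps counted.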